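`[H]/N=[C:9]([CH:6]=O)/[C:7](C)=[N:1]\O`

The bond to be made is C6-N1 and the bond to be broken is C9-C6 in `[H]/N=[C:9]([CH:6]=O)/[C:7](C)=[N:1]\O>>C[C:7]([N:1](O)[CH:6]=O)=[C:9]=N`. A class means here the same pattern of bonds that form, break or change their order, between the same elements; its members are steps of two public data sets, computed anew. The reactant is an open chain that carries three functional groups. C6 is the carbon of a formyl group: it bears one hydrogen and a doubly bonded oxygen, and its single bond to C9 is its one link to the rest of the molecule. C9 stands between C6 and C7 and bears an imino group, a doubly bonded nitrogen with one hydrogen. C7 bears a methyl group and is doubly bonded to N1. N1 bears a hydroxyl group, and with C7 it forms an oxime. The formyl group is the part that changes its place: C6 leaves C9 and attaches to N1, the atom two bonds away from C9 along the chain. In the same step C7-C9 rises to a double bond and C7-N1 drops to a single bond. At the saddle point the reacting atoms C6, C9, C7 and N1 form a ring of four atoms. The carbon-oxygen double bond of the formyl group is drawn on both sides of the reaction. New in the product `C[C:7](=[C:9]=N)[N:1](O)[CH:6]=O` is a ketenimine unit, in which C9 is doubly bonded to both C7 and its nitrogen, and a formamide nitrogen: N1 now bears the hydroxyl group, C6 and C7, all by single bonds. Counted from the minimum at the reactant end of the path: electronic energies, gas phase, geometries from B3LYP-D3(BJ)/def2-SVP throughout. Between B3LYP/def2-SVP and B3LYP-D3(BJ)/def2-SVP this step's barrier moves by -0.2 kcal/mol: from 66.1 kcal/mol to 65.9 kcal/mol. That move has a median of -0.1 kcal/mol in its class (282 steps computed alike) and runs from -0.8 kcal/mol to +0.5 kcal/mol in eight of ten: this step lies inside that span. The class's median move, -0.1 kcal/mol, is small: what counts on a next step of this class computed alike is the allowance: the barrier at B3LYP/def2-SVP with the median added came within 0.7 kcal/mol of the barrier at B3LYP-D3(BJ)/def2-SVP in eight of ten or more of these steps. On this step itself 66.1 kcal/mol with the median added gives 66.0 kcal/mol, 0.1 kcal/mol from the 65.9 kcal/mol at B3LYP-D3(BJ)/def2-SVP: within that allowance; without the median added the miss is 0.2 kcal/mol; this step is one of the 282 steps counted.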